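The alkynes `C#CCCOC` and `C#CCOC(=O)OC` differ in one group. Both carry a methylene carbon on the internal alkyne carbon, and on that methylene the first has a methoxymethyl group and the second a methoxycarbonyloxy group. Each alkyne meets the same diazo compound, `[N-]=[N+]=Cc1ccccc1`. For the methoxymethyl member the reaction is drawn as `c1ccc([CH:5]=[N+:6]=[N-:2])cc1.COCC[C:9]#[CH:4]>>COCC[C:9]1=[CH:4][N:2]=[N:6][C@@H:5]1c1ccccc1`, and for the methoxycarbonyloxy member as `c1ccc([CH:5]=[N+:6]=[N-:2])cc1.COC(=O)OC[C:9]#[CH:4]>>COC(=O)OC[C:9]1=[CH:4][N:2]=[N:6][C@H:5]1c1ccccc1`. In both, C5, the diazo carbon that bears the phenyl ring, bonds to the internal alkyne carbon C9, and the terminal nitrogen N2 bonds to the alkyne end C4. Two bonds form, C5-C9 and N2-C4, C5-N6 drops to a single bond, C4-C9 drops from a triple to a double bond, and a five-membered ring closes. The varied group stands not on a reacting atom but on an atom next to one: the methylene carbon lies between it and C9, and that methylene is common to both members. Two questions are open. What does a change at this distance do to the barrier? And does it alter how the two new bonds are made?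

For the barrier, note that energies are given in electronic energy at ωB97M-V/def2-TZVP//B3LYP-D3(BJ)/def2-SVP in the gas phase and a barrier is counted from the separated molecules, unless something else is named. Going from the methoxymethyl member to the methoxycarbonyloxy member lowers the barrier in electronic energy above the separated molecules at ωB97M-V/def2-TZVP//B3LYP-D3(BJ)/def2-SVP in the gas phase by 4.1 kcal/mol, from 18.4 kcal/mol to 14.3 kcal/mol.

Now the two transition states, in each of which the reacting atoms form a ring of five atoms. For the bonds, by bond order is meant the Wiberg bond order in the IAO basis, at B3LYP-D3(BJ)/def2-SVP. The change lies on the side of C9, and the bond to ask about is C5-C9, then N2-C4 at the other alkyne carbon. How far has each of them come in the two members, and how evenly do they change? The two members are about the same in the mean share of their change in bond order that the two forming bonds have made, the share of its change in bond order that C5-C9 has made, the share of its change in bond order that N2-C4 has made and the synchronicity, all at the transition state. Which of the two has come further in the methoxymethyl member? C5-C9 and N2-C4 are about equally far along at the transition state of the methoxymethyl member. And where on the path does the saddle point stand? The transition state is early in both members.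

Where does the step end? The reaction energy in electronic energy between the separate, relaxed molecules of the two sides at ωB97M-V/def2-TZVP//B3LYP-D3(BJ)/def2-SVP in the gas phase for the methoxymethyl member, -54.0 kcal/mol, is higher than that for the methoxycarbonyloxy member, -56.9 kcal/mol. Back to the barrier, now at the level of the geometries: the barrier in electronic energy above the separated molecules at B3LYP-D3(BJ)/def2-SVP in the gas phase for the methoxycarbonyloxy member, 9.7 kcal/mol, is lower than that for the methoxymethyl member, 14.3 kcal/mol.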